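What sits at the reacting atoms of `C[c:3]1nc[cH:7][n:8][n:4]1.c1cncc([C:2]#[CH:1])c1>>C[c:3]1nc[cH:7][cH:1][c:2]1-c1cccnc1.[N:8]#[N:4]`? On the left, C3 carries a methyl group and C7 a hydrogen. On the alkyne, C2 carries a pyridine ring, attached through a ring carbon that is separated from the ring nitrogen by one carbon, and C1 carries a hydrogen. As drawn, from left to right, this step is a Diels-Alder reaction of a triazine or pyridazine with an alkyne in which dinitrogen leaves in the same kinetic step. From the saddle point the path followed at this level leads down to the aromatic ring and dinitrogen and passes the bicyclic adduct's geometry without stopping at a minimum.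

What are the two molecules? `Cc1nccnn1` is a six-membered ring of three nitrogen atoms and three carbon atoms, with a methyl group as its one substituent. `C#Cc1cccnc1` is a pyridine ring bearing an ethynyl group, which makes it a terminal alkyne.

What are the neighbours of the reacting ring atoms? C3 stands between N4 and an unlabelled ring nitrogen. C7 stands between N8 and an unlabelled ring carbon. N4 and N8 are bonded to each other, and the chain C3, N4, N8, C7 links the two ring carbons that react.

Which bonds change? C3-C2 forms and C7-C1 forms. C3-N4 breaks and N8-C7 breaks. N4 and N8 leave as `N#N`, joined by a triple bond, and the C1-C2 triple bond becomes an aromatic ring bond.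

What is new in the product? The new ring of `C[c:3]1nc[cH:7][cH:1][c:2]1-c1cccnc1` is a pyridine whose nitrogen neighbours C3. In it, C3 bears the methyl group and is bonded to C2, which bears the second pyridine ring. C7 and C1, each with its hydrogen, are now bonded to each other.

On geometries from B3LYP-D3(BJ)/def2-SVP throughout: electronic energies in the gas phase, with barriers from the separated molecules. The barrier of this step: 29.4 kcal/mol at B3LYP/def2-SVP; 19.0 kcal/mol at B3LYP-D3(BJ)/def2-SVP; the move, -10.4 kcal/mol. Its class, 296 steps computed alike, has a median of -10.0 kcal/mol for that change, with eight of ten from -11.9 kcal/mol to -8.5 kcal/mol: this step lies inside that span. On a next step computed alike the B3LYP/def2-SVP barrier and the class's median together estimate the barrier that B3LYP-D3(BJ)/def2-SVP would give, allowance 1.9 kcal/mol: no fewer than eight of ten counted steps lay within the allowance. Before anything is added, this step's two barriers stand 10.4 kcal/mol apart; with the median added the sum reads 19.4 kcal/mol and misses by 0.4 kcal/mol: within the allowance. The 296 steps counted include this step.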